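I start with what is drawn. The first reaction is `CC(=O)N[CH2:2][CH2:8][Se@@:1](C)=[O:4]>>CC(=O)N[CH:2]=[CH2:8].C[Se:1][OH:4]`. The second is `COC(=O)c1ccc([CH2:2][CH2:8][Se@:1](C)=[O:4])cc1>>COC(=O)c1ccc([CH:2]=[CH2:8])cc1.C[Se:1][OH:4]`. I read the common core. Se1 carries a methyl group and a double bond to O4. Se1 is bonded to C8, C8 to C2, and C2 carries H2. Only one thing differs: the group on C2. One member has acetamido there, joined through its nitrogen. The other has 4-(methoxycarbonyl)phenyl, joined through a ring carbon, with the ester in the para position. The change sits directly on a reacting atom: C2, the carbon that gives up H2. Now I list the bonds. H2-O4 forms. H2-C2 breaks. C8-Se1 breaks. C2-C8 rises to a double bond, and Se1-O4 drops to a single bond. Both reactions give the same selenium product, `C[Se]O`. The carbon product is `C=CNC(C)=O` in one member and `C=Cc1ccc(C(=O)OC)cc1` in the other.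

From these structures the forecaster reasoned that negative charge should build on C2 at the transition state. The forecaster expected the ring and its ester to spread that charge and to make H2 more acidic. The forecaster argued that the nitrogen of the acetamido group would push electrons toward C2 and make H2 less acidic. The forecaster concluded that the 4-(methoxycarbonyl)phenyl member would have the lower barrier, and it guessed a size for the gap between the two members.

Barriers are counted from the reactant at its lowest located minimum; unless something else is named they are given in electronic energy, in the gas phase, at ωB97M-V/def2-TZVP//B3LYP-D3(BJ)/def2-SVP. The blind forecast that the 4-(methoxycarbonyl)phenyl member would have the lower barrier holds: the barrier in electronic energy above the reactant at its lowest located minimum at ωB97M-V/def2-TZVP//B3LYP-D3(BJ)/def2-SVP in the gas phase for the acetamido member, 30.0 kcal/mol, is higher than that for the 4-(methoxycarbonyl)phenyl member, 24.0 kcal/mol. On the size of the gap, the blind forecast of 3.0 kcal/mol for the gap by which the 4-(methoxycarbonyl)phenyl member would lie below the other, both barriers taken in electronic energy above the reactant at its lowest located minimum at ωB97M-V/def2-TZVP//B3LYP-D3(BJ)/def2-SVP in the gas phase, came out 3.0 kcal/mol too small. I want that gap stated plainly. In the calculation, the barrier in electronic energy above the reactant at its lowest located minimum at ωB97M-V/def2-TZVP//B3LYP-D3(BJ)/def2-SVP in the gas phase of the 4-(methoxycarbonyl)phenyl member lies 6.0 kcal/mol below that of the acetamido member.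

I turn to the transition states, one member beside the other. Bond orders are Wiberg bond orders in the IAO basis, at B3LYP-D3(BJ)/def2-SVP. The group stands on C2. The bonds to ask about next are H2-C2 and H2-O4. The two members are about the same in the H2-O4 distance, the H2-C2 distance, the share of its change in bond order that H2-O4 has made and the share of its change in bond order that H2-C2 has made, all at the transition state. I want the lengths as well. The acetamido member shows H2-O4 at 1.28 Å and H2-C2 at 1.34 Å and C8-Se1 at 2.46 Å at the transition state of the acetamido member. The 4-(methoxycarbonyl)phenyl member shows H2-O4 at 1.28 Å and H2-C2 at 1.34 Å and C8-Se1 at 2.35 Å at the transition state of the 4-(methoxycarbonyl)phenyl member. H2-C2 and H2-O4 are about equally far along at the transition state of the acetamido member, and at the transition state of the 4-(methoxycarbonyl)phenyl member, H2-C2 and H2-O4 are about equally far along.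

Now C8-Se1. The share of its change in bond order that C8-Se1 has made at the transition state of the acetamido member, 44%, is larger than that at the transition state of the 4-(methoxycarbonyl)phenyl member, 35%. I note one more fact for the aryl case: at the transition state of the 4-(methoxycarbonyl)phenyl member, C8-Se1 is less advanced than H2-C2. Where does each saddle point sit on its path? The transition state is central in both members. And where does each step end? The reaction energy in electronic energy between the separate, relaxed molecules of the two sides at ωB97M-V/def2-TZVP//B3LYP-D3(BJ)/def2-SVP in the gas phase for the acetamido member, 0.6 kcal/mol, is lower than that for the 4-(methoxycarbonyl)phenyl member, 2.0 kcal/mol. I set one more pair of barriers beside these: the barrier in electronic energy above the reactant at its lowest located minimum at B3LYP-D3(BJ)/def2-SVP in the gas phase for the acetamido member, 22.0 kcal/mol, is higher than that for the 4-(methoxycarbonyl)phenyl member, 17.7 kcal/mol.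

Does the C8-Se1 distance at the transition state go along with the barrier here? In this pair the lower barrier in electronic energy above the reactant at its lowest located minimum at ωB97M-V/def2-TZVP//B3LYP-D3(BJ)/def2-SVP in the gas phase goes with the shorter C8-Se1 distance at the transition state.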